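How does the amide group come to stand on the other carbon in this step, and how high is its barrier?

Read the groups around the reacting atoms in `N[C:9](=O)[C:5](N)(N)[C-:3]=[NH2+:4]>>N[C:9](=O)[C:3]([NH2:4])=[C:5](N)N`: C5 carries the carboxamide carbon C9 and two amino groups, and its neighbour C3 carries N4. A carbon-carbon bond forms, a carbon-carbon bond breaks, a carbon-carbon single bond becomes a double bond and a carbon-nitrogen double bond becomes a single bond: this step and the other members of its class, steps that start from one molecule, taken from a public data set and computed anew, share this pattern of bonds. The sorting looks at the changing bonds and at which of them share an atom, at nothing beyond in the molecule; the members hold up to 9 non-hydrogen atoms.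

The reactant is a neutral molecule with two formal charges on neighbouring atoms: C3 is drawn with a negative charge and N4, which bears two hydrogens, with a positive charge, and a double bond joins them. C3 has two neighbours, C5 and N4, and holds no hydrogen. C5 is a saturated carbon with four single bonds, to C3, to C9 and to the two amino nitrogens. C9 is the carbonyl carbon of the amide group. In this step C9 changes partner: C9-C5 breaks and C9-C3 forms. C3-N4 drops to a single bond, and C3-C5 rises to a double bond. At the saddle point C3, C5 and C9 form a ring of three atoms, and N4 lies outside it. The product is a neutral alkene: C3 now bears the amide group and an amino group made from N4, C5 bears its two amino groups, and the new double bond joins these two carbons.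

The two barriers are taken from the minimum at the reactant end of the path; one level serves throughout, B3LYP-D3(BJ)/def2-SVP, for geometries and harmonic frequencies too; free energies are for an ideal gas at 1 atm, 298.15 K; in this class one molecule passes through the saddle point. To the electronic barrier are added the changes in zero-point energy and thermal enthalpy and the entropy term, which is minus the temperature times the change in entropy. This step's barrier: 19.7 kcal/mol in electronic energy, 19.4 kcal/mol in free energy; the correction is -0.3 kcal/mol. Among 114 steps of this class the correction runs from -2.2 kcal/mol to -0.5 kcal/mol in four cases of five, with -1.3 kcal/mol as its median; the step told here lies over that range. With only the electronic barrier of a further step in hand: take off 1.3 kcal/mol, keep 0.9 kcal/mol as margin; at least four of five counted steps lay inside. On this step the rule predicts 18.4 kcal/mol, the calculation finds 19.4 kcal/mol, 1.0 kcal/mol away, outside the margin.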